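What did the forecaster have in front of it? The structures, the list of bonds that change, the method and the question. It had no energy, no length, no bond order from any calculation. I start from the same place.

The reactant is `C#[C:3]/[N:1]=[C:2](/N)[NH:9]C`. C3 is the inner carbon of the ethynyl group, and it hangs on N1. N1 is doubly bonded to C2. C2 carries a free amino group and also N9, the nitrogen with the methyl group and one hydrogen. The products are `C#[C:3][NH:9]C` and `N[C:2]#[N:1]`. I read off what must happen. N9-C3 forms. N1-C3 breaks. N9-C2 breaks. The drawn double bond between C2 and N1 ends as the triple bond of the nitrile. The ethynyl group moves from one nitrogen to the other, and the molecule falls into two fragments in the same step. N1, C2, N9 and C3 are the reacting atoms, and they close a ring of four atoms at the transition state.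

Now the forecast, briefly. The forecaster reasoned that a shift through four centres has poor overlap. It reasoned that the nitrogen lone pairs could not help much, on the mistaken premise that the in-plane pi system of the migrating carbon would lie orthogonal to the forming and breaking bonds; that holds for the out-of-plane pi system, while the in-plane one can overlap with them. The forecaster thought the amino group on C2 would support the growing nitrile fragment as N9 leaves. It thought the methyl group would make N9 a readier partner for C3. Even so, the forecaster judged that the core geometry would stay unfavourable and that the climb should be out of reach at ordinary conditions. On the position of the saddle point, the guess was a central transition state. For the two bonds to C3, the forecaster pictured both as stretched partial bonds of like length. It expected the breaking one to be the shorter of the two.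

I turn to the geometry of the optimised saddle point. I take the new bond as my starting question. How close has N9 come to C3? The structure has N9-C3 measuring 1.46 Å at the transition state, and at the far end I find N9-C3 measuring 1.36 Å at the product end of the path. For this distance, the blind forecast of 1.95 Å for N9-C3 at the transition state came out 0.49 Å too long.

Next the bond that lets the ethynyl group go. I find N1-C3 measuring 1.33 Å at the reactant end of the path, and then N1-C3 measuring 2.02 Å at the transition state. The forecast of 1.85 Å for N1-C3 came out 0.17 Å too short.

The third bond is the one that splits the molecule. It has N9-C2 measuring 1.36 Å at the reactant end of the path and N9-C2 measuring 1.63 Å at the transition state. I set it against the bond opposite it in the ring: N9-C2 at the transition state, 1.63 Å, is shorter than N1-C3, 2.02 Å.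

What moves at the top? The saddle point has a single imaginary frequency of 494i cm-1. Within that motion, of the stretching of the three forming and breaking bonds in the imaginary mode, N1-C3 makes up 60%, and of the stretching of the three forming and breaking bonds in the imaginary mode, N9-C2 makes up 37%. For the new bond, of the stretching of the three forming and breaking bonds in the imaginary mode, N9-C3 makes up 3%.

How far have the bonds come? A convention is needed here: by bond order is meant the Wiberg bond order in the IAO basis, by charge the IAO charge, at B3LYP-D3(BJ)/def2-SVP. Bond by bond, N9-C3 stands at 79% of its change in bond order at the transition state, N1-C3 stands at 73% of its change in bond order, and N9-C2 stands at 46% of its change in bond order. On sequence, along the path N9-C3 changes before N9-C2. The nitrile end shows a C2-N1 bond order of 2.09 at the transition state. Over the whole set, the three forming and breaking bonds have made 66% of their change in bond order on average. As to where the saddle point sits, the blind forecast that the transition state would be central does not hold: the saddle point is late.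

The energies come now, and they need their frame: barriers are counted from the minimum at the reactant end of the path; unless something else is named they are given in electronic energy, in the gas phase, at M06-2X/def2-TZVP//B3LYP-D3(BJ)/def2-SVP. Between the two ends the calculation gives a 24.4 kcal/mol reaction energy in electronic energy between the minima at the two ends of the path at M06-2X/def2-TZVP//B3LYP-D3(BJ)/def2-SVP in the gas phase. The climb itself comes out as a barrier of 89.2 kcal/mol in electronic energy above the minimum at the reactant end of the path at M06-2X/def2-TZVP//B3LYP-D3(BJ)/def2-SVP in the gas phase. Against that number, the blind forecast of 48.0 kcal/mol for the barrier in electronic energy above the minimum at the reactant end of the path at M06-2X/def2-TZVP//B3LYP-D3(BJ)/def2-SVP in the gas phase came out 41.2 kcal/mol too low.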